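`C[CH:7]=[C:8]=O.O=[N+]([O-])c1cccc([CH:1]=[O:2])c1`

Notes on this step, straight from the drawing. On the ketene, C7 carries a methyl group and one hydrogen, and its neighbour C8 carries only the terminal oxygen of the cumulated chain. On the aldehyde, C1 carries one hydrogen and an aryl ring, and O2 is bonded to C1 alone. That ring has a nitro group meta to the ring carbon bearing C1, with a formal plus charge on nitrogen and a formal minus charge on one of its oxygens. The step as drawn: `C[CH:7]=[C:8]=O.O=[N+]([O-])c1cccc([CH:1]=[O:2])c1>>C[C@H:7]1[C:8](=O)[O:2][C@H:1]1c1cccc([N+](=O)[O-])c1`. As drawn, from left to right, this step is a [2+2] cycloaddition of a ketene with a carbonyl compound to a beta-lactone.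

Left side: two separate molecules, methylketene and meta-nitrobenzaldehyde. Right side: one molecule, the beta-lactone. Two bonds are new on the product side. C7-C1 forms, joining the methyl-bearing ketene carbon to the aldehyde carbon. C8-O2 forms, joining the central ketene carbon to the aldehyde oxygen. These two bonds close a four-membered ring of C7, C8, O2 and C1. What is gone from the drawing is one bond of each double bond: C7-C8 drops to a single bond, and C1-O2 drops to a single bond. In the product, C8 is the carbonyl carbon of the ring, with the former ketene oxygen outside the ring. C7 now has four different substituents: methyl, hydrogen, C8 and C1. C1 also has four: aryl, hydrogen, O2 and C7. The product is drawn with a specified configuration at both of these carbons.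

Both levels are run on one set of geometries, from B3LYP-D3(BJ)/def2-SVP; a reaction energy is the difference between the separate, relaxed molecules of the two sides; the comparison is of electronic energies in the gas phase. At B3LYP-D3(BJ)/def2-SVP this step's reaction energy is -30.7 kcal/mol; at B3LYP-D3(BJ)/def2-TZVP it is -25.0 kcal/mol: the reaction energy shifts by +5.7 kcal/mol. Among the 383 steps counted for this class, the median shift is +6.3 kcal/mol, with eight of ten between +5.4 kcal/mol and +7.4 kcal/mol; this step is among those counted and lies inside that span. As to a further step of the class, add 6.3 kcal/mol to the value at B3LYP-D3(BJ)/def2-SVP, and the result estimates that step's reaction energy at B3LYP-D3(BJ)/def2-TZVP, usually to within 1.1 kcal/mol (how far that span reaches from its median); the margin tells how well the one level can stand in for the other in this class, not how accurate either is. Applied to this step, the rule turns -30.7 kcal/mol into -24.4 kcal/mol (plus 6.3 kcal/mol), where B3LYP-D3(BJ)/def2-TZVP gives -25.0 kcal/mol, 0.6 kcal/mol away, inside the margin.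

How often such an estimate holds was counted on some computed cases of the class; for further cases it may hold less often.

On the same geometries the more reliable ωB97M-V/def2-TZVP gives this step a reaction energy of -32.4 kcal/mol.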